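What does the top of this path look like, and how high is it? I start from the drawing: `c1cc(-[c:1]2nc[cH:6][n:2][n:8]2)co1.Clc1ccc([C:7]#[CH:3])cc1>>Clc1ccc(-[c:7]2[cH:6]cn[c:1](-c3ccoc3)[cH:3]2)cc1.[N:8]#[N:2]`. Partner A is `[cH:6]1cn[c:1](-c2ccoc2)[n:8][n:2]1`, which bears C1, N2, C6 and N8, and partner B is `[CH:3]#[C:7]c1ccc(Cl)cc1`, which bears C3 and C7. As drawn, from left to right, this step is a Diels-Alder reaction of a triazine or pyridazine with an alkyne in which dinitrogen leaves in the same kinetic step. From the saddle point the path followed at this level leads down to the aromatic ring and dinitrogen and passes the bicyclic adduct's geometry without stopping at a minimum.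

I read the structures now. Partner A is a six-membered ring with three nitrogens. C1 lies between N8 and a ring nitrogen that has no label, and it carries the furan ring. C6 carries a hydrogen and is bonded to N2. N2 and N8 are neighbours. In partner B, C7 carries the chlorophenyl ring, and C3 is the terminal alkyne carbon with its hydrogen. Two bonds must form: C6-C7 and C1-C3. Two must break: C6-N2 and N8-C1. N2 and N8 then leave as dinitrogen.

Three things stay open. Do the two new bonds grow at one pace? Do the ring bonds to nitrogen give way while the new bonds are still long? Which partner gives electrons?

I go to the saddle point. There I find C6-C7 at 2.17 Å and C1-C3 at 2.09 Å and C6-N2 at 1.38 Å and N8-C1 at 1.40 Å at the transition state. I go back along the path and take C6-N2 measuring 1.33 Å at the reactant end of the path and N8-C1 measuring 1.34 Å.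

Now I need bond orders. By bond order is meant the Wiberg bond order in the IAO basis, by charge the IAO charge, at B3LYP-D3(BJ)/def2-SVP. On average the four forming and breaking bonds stand at 21% of their change in bond order at the transition state, and this is an early transition state. Along the path C1-C3 and C6-C7 change together. Along the path C6-N2 lags behind C6-C7, and along the path N8-C1 lags behind C6-C7. The path runs in two stages through a single transition state, with no minimum between them.

Next I turn to energy. What follows is electronic energy at ωB97M-V/def2-TZVP on geometries from B3LYP-D3(BJ)/def2-SVP in the gas phase wherever nothing else is named, with each barrier counted from the complex of the two partners.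

I take the electrons now. The gap from the HOMO of partner B to the LUMO of partner A at B3LYP-D3(BJ)/def2-SVP, 4.4 eV, is smaller than the gap from the HOMO of partner A to the LUMO of partner B at B3LYP-D3(BJ)/def2-SVP, 5.1 eV. At the saddle point, partner B has given up 0.05 e of charge at the transition state, and partner A has taken up 0.05 e of charge at the transition state.

What does it cost to bend each partner into shape? The electronic distortion energy of partner B at B3LYP-D3(BJ)/def2-SVP in the gas phase, 14.6 kcal/mol, is smaller than that of partner A, 23.9 kcal/mol. Against that cost stands an electronic interaction energy of -16.2 kcal/mol between the two distorted partners at the transition state at B3LYP-D3(BJ)/def2-SVP in the gas phase.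

How high is the top? The calculation gives a barrier of 29.6 kcal/mol at ωB97M-V/def2-TZVP//B3LYP-D3(BJ)/def2-SVP in the gas phase, in electronic energy, above the complex of the two partners.

Where does the step end? I arrive at a reaction energy of -96.5 kcal/mol at ωB97M-V/def2-TZVP//B3LYP-D3(BJ)/def2-SVP in the gas phase, in electronic energy, between the minima at the two ends of the path.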